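What sits at the reacting atoms, as drawn: `CC(=O)O/[C:7](=[CH:9]/[C:4](C)=[O:2])[CH3:1]>>CC(=O)O[C:7](/[CH:9]=[C:4](/C)[OH:2])=[CH2:1]`. On the left, C1 is a methyl carbon that carries H1 and is attached to C7. C7 also bears an acetoxy group through the ester oxygen and is double-bonded to C9, a vinylic carbon with one hydrogen. C9 is joined to C4, the ketone carbon, which carries a second methyl group and the carbonyl oxygen O2. The reactant is an enone whose beta carbon C7 holds both the acetoxy group and the methyl group of C1. The step drawn here, read from left to right, is a [1,5] sigmatropic shift of hydrogen from a methyl group, cis to the carbonyl group, to the oxygen of an enone or enal, giving a dienol. H1 passes from C1 to O2: the H1-C1 bond breaks and the H1-O2 bond forms. Along the chain between them, C1-C7 rises to a double bond, C7-C9 drops to a single bond, C9-C4 rises to a double bond and C4-O2 drops to a single bond. New in the product `[CH2:1]=[C:7](/[CH:9]=[C:4](/C)[OH:2])OC(C)=O` are the terminal methylene C1 on C7 and the hydroxyl group at O2 on C4, now an enol carbon. On geometries from B3LYP-D3(BJ)/def2-SVP throughout: electronic energies in the gas phase, with barriers from the reactant at its lowest located minimum. Between B3LYP-D3(BJ)/def2-SVP and ωB97M-V/def2-TZVP this step's barrier moves by +2.0 kcal/mol: from 27.4 kcal/mol to 29.4 kcal/mol. That move has a median of +2.9 kcal/mol in its class (225 steps computed alike) and runs from +2.1 kcal/mol to +3.7 kcal/mol in eight of ten: this step lies under the lower end of that span. The ωB97M-V/def2-TZVP barrier of a next step computed alike is estimated from its B3LYP-D3(BJ)/def2-SVP barrier by adding the class's median, and 0.8 kcal/mol is the allowance: in the class itself that held for eight of ten or more of the steps. Before anything is added, this step's two barriers stand 2.0 kcal/mol apart; counting the median in, the sum is 30.3 kcal/mol, the distance 0.9 kcal/mol: outside the allowance. This step belongs to the 225 steps counted.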